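Bonds to make, read off `C[c:1]1o[c:3](C)[cH:7][cH:5]1.C[C:6](C1CC1)=[S:8]>>C[C@@:1]12O[C@@:3](C)([CH:7]=[CH:5]1)[S:8][C@@:6]2(C)C1CC1`: C1-C6 and C3-S8 are the new ones on the product side.

The step drawn here, read from left to right, is a hetero-Diels-Alder reaction of a diene with a thiocarbonyl compound.

On the left, the diene is `C[c:1]1[cH:5][cH:7][c:3](C)o1`, a furan: a five-membered ring of C1, C5, C7, C3 and one oxygen, with a methyl group on C1, another on C3, and one hydrogen each on C5 and C7. Its partner, `C[C:6](=[S:8])C1CC1`, is a thioketone: C6 is double-bonded to S8 and carries a methyl group and a cyclopropyl group. On the right stands a single bridged bicyclic molecule, `C[C@:1]12[CH:5]=[CH:7][C@:3](C)(O1)[S:8][C@@:6]2(C)C1CC1`. What goes is double-bond character: C1-C5 drops to a single bond, C7-C3 drops to a single bond, and C6-S8 drops to a single bond. C5-C7 rises to a double bond. In the product, C1 is bonded to its methyl group, the oxygen, C5 and C6. C3 is bonded to its methyl group, the oxygen, C7 and S8. C6 is bonded to C1, S8, a methyl group and the cyclopropyl group. A six-membered ring runs through C1, C5, C7, C3, S8 and C6, and the oxygen bridges C1 and C3. The product is drawn with defined stereocentres at C1, C3 and C6.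

Electronic energies in the gas phase are used throughout; by reaction energy is meant the difference between the separate, relaxed molecules of the two sides; both levels are run on one set of geometries, from B3LYP-D3(BJ)/def2-SVP.

The reaction energy of this step is 9.3 kcal/mol at B3LYP/def2-SVP, -4.1 kcal/mol at B3LYP-D3(BJ)/def2-SVP, a shift of -13.4 kcal/mol; the reaction energy's sign turns between the two levels.

Over 160 counted steps of this class, the median shift is -11.5 kcal/mol, with eight of ten between -14.2 kcal/mol and -7.9 kcal/mol; among those counted, this step lies inside that span.

With a further step of this class in hand, its reaction energy at B3LYP/def2-SVP less 11.5 kcal/mol stands for the one at B3LYP-D3(BJ)/def2-SVP, with a margin of 3.6 kcal/mol, as far as that span reaches from the median; the margin is on the shift between the two levels alone, not on how accurate either level is.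

On this step: 9.3 kcal/mol less 11.5 kcal/mol gives -2.2 kcal/mol; the value computed at B3LYP-D3(BJ)/def2-SVP is -4.1 kcal/mol; the difference, 1.9 kcal/mol, is inside the margin; the rule aside, 13.4 kcal/mol separates the value at B3LYP/def2-SVP from the value at B3LYP-D3(BJ)/def2-SVP.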